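The 3,5-difluorophenyl member is drawn as `C[Si-:5](C)[S@@H+:9]CCc1cc(F)cc(F)c1>>C[SiH:5](C)[S:9]CCc1cc(F)cc(F)c1`, and the 4-fluorophenyl member as `C[Si-:5](C)[S@H+:9]CCc1ccc(F)cc1>>C[SiH:5](C)[S:9]CCc1ccc(F)cc1`. As drawn, from left to right, either reaction is a shift of a hydrogen from sulfur to silicon in the Lewis adduct of a silylene with a single thiol molecule, the second half of the insertion into the S-H bond, computed in the gas phase.

In both reactions the reacting atoms are the same three: Si5, S9 and H9. Si5 carries two methyl groups and a formal negative charge. S9 carries a formal positive charge, H9 and a two-carbon chain, and Si5 and S9 are joined by a bond drawn single on both sides. The Si5-H9 bond forms and the S9-H9 bond breaks in the same step. Each chain ends in a benzene ring, bound to the second methylene carbon, and that ring is the one place where the two reactions differ. The 3,5-difluorophenyl member has two fluorine atoms on the ring, each meta to the carbon that bears the chain; the 4-fluorophenyl member has one fluorine atom, para to that carbon. In each member fluorine stands on no reacting atom and on no atom next to one: the two methylene carbons and ring carbons lie between it and S9. Each product is a neutral molecule with no formal charges: Si5 bears the former H9 and the two methyl groups and stays bonded to S9, and S9 links silicon to the chain.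

A barrier means, for both members, the height above the reactant at its lowest located minimum; the numbers compared are electronic energies at B3LYP-D3(BJ)/def2-SVP; gaps of 1.0 kcal/mol or less are left uncalled; each structure is the one optimised in the gas phase, with the solvent model added by a single-point calculation. For the 3,5-difluorophenyl member the barrier in the gas phase is 8.4 kcal/mol, for the 4-fluorophenyl member it is 9.2 kcal/mol; at 0.8 kcal/mol apart the two are too close to call. The 3,5-difluorophenyl member comes to a barrier of 11.4 kcal/mol in a conductor-like polarizable continuum model of acetonitrile, the 4-fluorophenyl member to one of 12.5 kcal/mol: the two lie 1.1 kcal/mol apart, and the 3,5-difluorophenyl member has the lower barrier. From the gas phase to the conductor-like model of acetonitrile the 3,5-difluorophenyl member's barrier moves by +3.0 kcal/mol and the 4-fluorophenyl member's by +3.3 kcal/mol; the gap, the 4-fluorophenyl member's barrier less the 3,5-difluorophenyl member's, goes from +0.8 kcal/mol to +1.1 kcal/mol: a move of 0.3 kcal/mol. For the 123 pairs counted in this class, which 117 reactions make up, barriers move by 4.0 kcal/mol in the median, gaps by 0.5 kcal/mol, each taken without its sign; in eight of ten pairs the gap moves by 0.9 kcal/mol at most; taken over the 50 pairs whose gap is called in the gas phase: the same order in the conductor-like model of acetonitrile in 31, the other order in none, too close to call in 19; the class's count takes in this pair too. Should a further pair of this class come up, the estimate of the gap in the conductor-like model of acetonitrile is the gap in the gas phase, to within 0.9 kcal/mol in eight cases of ten; the barriers themselves move at least twice as far: 4.0 kcal/mol in the median against 0.5 kcal/mol; how true the continuum model is lies outside these numbers. Worked on this pair: a move of 0.3 kcal/mol, within the allowance of 0.9 kcal/mol; too close to call in the gas phase, the pair's order is called in the conductor-like model of acetonitrile: the 3,5-difluorophenyl member has the lower barrier.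

How often such an estimate holds was counted on some computed cases of the class; for further cases it may hold less often.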